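Take this reaction and read it with me: `c1(C(/[CH:8]=[CH:6]/c2c([nH]c3c2ccc(c3)OC)C(F)(F)F)=O)ccncc1.[cH:7]1[cH:2]o[cH:1][cH:4]1>>[C@H:2]12[CH:7]=[CH:4][C@@H:1]([C@@H:6]([C@H:8]2C(=O)c2ccncc2)c2c3ccc(cc3[nH]c2C(F)(F)F)OC)O1`. The bonds to be made are C6-C1 and C8-C2. And what gives way? C6-C8 becomes a single bond. Now look at the furan ring: in the product C1-C4 and C7-C2 are single bonds, C4-C7 is a double bond, and the ring oxygen bridges C1 and C2. Read left to right, the step is a Diels-Alder reaction.

What sits on the reacting atoms? C6 carries the fused bicyclic ring system, at the carbon next to the one bearing the trifluoromethyl group. C8 carries the carbonyl group, and the carbonyl carbon is joined to the pyridine ring. C1 and C2 are the two furan carbons bonded to oxygen, and each has one hydrogen. So the two alkene carbons bear different groups, while C1 and C2 are alike.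

That leaves you with questions. Are the two new bonds equally long at the transition state? Does charge pass between the substrate, the molecule with the alkene, and the furan?

Look at the lengths. C6-C1 in the transition structure, 1.93 Å, is shorter than C8-C2, 2.31 Å. Set that beside the product, which has C6-C1 at 1.57 Å at the path's end and C8-C2 at 1.57 Å at the path's product end.

GFN2-xTB yielded the Wiberg bond orders and the charges. What do you find for the new bonds at the transition state? The calculation yields C6-C1 with a bond order of 0.47 in the transition structure and C8-C2 with a bond order of 0.27. And around them? The alkene carbons show C6-C8 with a bond order of 1.33, and the furan ring shows C1-C4 with a bond order of 1.26, C4-C7 with a bond order of 1.55 and C7-C2 with a bond order of 1.34.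

Which partner gives electrons? The furan has given up electron density at the transition state, and the substrate has taken up electron density at the transition state.

How large is the barrier?

Behind both geometries and energies stands a neural network potential named OrbMol v2. The potential approximates ωB97M-V with def2-TZVPD. Geometries and energies both carry a correction from a small network taught on like steps at the potential's target DFT level. Keep in mind that barriers count from the separated molecules, in gas-phase electronic energy. The calculation gives this step an 18.2 kcal/mol barrier. And the two sides of the reaction? Between them you get a reaction energy of -10.6 kcal/mol between the separated, relaxed molecules of both sides. The barrier comes from one initial conformer. The carbonyl group on the alkene lies under the diene (endo), and the other approach is not told here.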